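`Cl[C:1]#[CH:7].C[B:3](C)[Cl:5]`

Two bonds have to be made, C1-B3 and C7-Cl5, and one has to be broken, B3-Cl5, in `Cl[C:1]#[CH:7].C[B:3](C)[Cl:5]>>C[B:3](C)/[C:1](Cl)=[CH:7]\[Cl:5]`. As drawn, from left to right, this step is a haloboration of an alkyne, boron and the halogen adding to one side over four centres. One molecule is chloroacetylene, `[CH:7]#[C:1]Cl`, a terminal alkyne whose two carbons differ: C1 bears a chlorine atom and C7 bears a hydrogen. The other is chlorodimethylborane, `C[B:3](C)[Cl:5]`, in which B3 bears two methyl groups and Cl5. Boron attaches to the chlorine-bearing carbon, and the chlorine atom taken from boron attaches to the hydrogen-bearing carbon. The triple bond between C1 and C7 ends as a double bond. What is new in the product, `C[B:3](C)/[C:1](Cl)=[CH:7]\[Cl:5]`, is an alkene with one chlorine atom on each carbon and the dimethylboryl group on C1, drawn with B3 and Cl5 on the same side of the double bond. B3LYP-D3(BJ)/def2-SVP for energies, geometries and harmonic frequencies alike, ideal gases at 298.15 K and 1 atm each; in this class two molecules meet at the saddle point, and barriers count from the separated molecules. A Gibbs free energy of activation adds to the electronic barrier the changes in zero-point energy, thermal enthalpy and, times minus the temperature, entropy. This step's barrier is 18.1 kcal/mol in electronic energy and 30.7 kcal/mol in free energy: a correction of +12.6 kcal/mol. Two molecules become one unit at the saddle point, so free motion turns into vibration: the entropy term alone comes to +12.6 kcal/mol. Counted over 59 of the class's steps, the correction has a median of +12.3 kcal/mol; the middle four fifths reach from +10.4 kcal/mol to +13.9 kcal/mol; the step told here lies inside that range. The rule to carry over: electronic barrier plus 12.3 kcal/mol gives the barrier in free energy, within 1.9 kcal/mol for at least four in five counted steps. Tried on this step: 18.1 kcal/mol and 12.3 kcal/mol add up to 30.4 kcal/mol; the calculation gives 30.7 kcal/mol: 0.3 kcal/mol off, inside the margin.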